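`CC(C)/[CH:1]=[S+:9]/[O-:8].c1csc([CH:7]=[CH2:2])n1>>CC(C)[C@H:1]1[S:9][O:8][CH2:2][C@@H:7]1c1nccs1`

`CC(C)/[CH:1]=[S+:9]/[O-:8].O=C[CH:7]=[CH2:2]>>CC(C)[C@H:1]1[S:9][O:8][CH2:2][C@@H:7]1C=O`

The two reactions shown share their class: either one, taken from left to right as drawn, is a 1,3-dipolar cycloaddition of a sulfine (a thiocarbonyl oxide) to an alkene.

The thiazol-2-yl member has a thiazol-2-yl ring on C7, where the formyl member has a formyl group: that is the one group changed. On the left-hand side of each reaction stand two molecules. One is the sulfine, identical in both members, with an isopropyl group on C1, a double bond between C1 and S9, and O8 attached to S9; S9 has a formal positive charge and O8 a formal negative charge. The other is an alkene with a double bond between C7 and C2, where C2 is a methylene end and C7 bears the changed group. On the right-hand side of each reaction stands one neutral molecule with a five-membered ring of C1, S9, O8, C2 and C7. Two bonds form: C1-C7 and O8-C2 are new on this side. C1-S9 drops to a single bond, and C7-C2 drops to a single bond. The formal charges on S9 and O8 are gone. The changed group is attached directly to C7, an atom whose bonds change. On the left-hand side, C7 is an alkene carbon; on the right-hand side, it is a ring carbon bonded to C1 and C2.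

In the solvent model no structure is relaxed again: reactants and products stand as optimised in the gas phase; right-hand side less left-hand side, taken between the separate, relaxed molecules of the two sides: that is either member's reaction energy; reaction energies are ranked with their signs, the more negative being the lower, and not ranked at 1.0 kcal/mol or less apart; the level B3LYP-D3(BJ)/def2-SVP and electronic energy are common to the four reaction energies. The thiazol-2-yl member's reaction energy in the gas phase amounts to -42.3 kcal/mol, the formyl member's to -40.5 kcal/mol: a difference of 1.8 kcal/mol, and the thiazol-2-yl member lies lower. In a conductor-like polarizable continuum model of acetonitrile the thiazol-2-yl member shows a reaction energy of -39.0 kcal/mol, the formyl member one of -37.0 kcal/mol; the thiazol-2-yl member's reaction energy is the lower of the two, by 2.0 kcal/mol. Run the formyl member's reaction forwards and the thiazol-2-yl member's backwards, on paper: the energy of that exchange is the formyl member's reaction energy less the thiazol-2-yl member's. From the gas phase to the conductor-like model of acetonitrile, +3.3 kcal/mol is the shift of the thiazol-2-yl member's reaction energy and +3.5 kcal/mol that of the formyl member's; the difference was +1.8 kcal/mol and becomes +2.0 kcal/mol: a change of 0.2 kcal/mol. Within the class (480 counted pairs from 376 reactions), the median shift of a reaction energy is 3.4 kcal/mol in size, the median change of a difference 0.6 kcal/mol; eight in ten differences change by 1.1 kcal/mol or less; ranking is possible in the gas phase for 374 pairs: in the conductor-like model of acetonitrile the ranking comes out the same in 338, opposite in none, too close to call in 36; this pair is part of that count. Looking ahead to the next pair of this class, carry the difference in the gas phase over unchanged; eight times out of ten the difference in the conductor-like model of acetonitrile lies within 1.1 kcal/mol of that; of the 374 ranked pairs the ranking survives in 338; one reaction energy alone shifts by 3.4 kcal/mol in the median, at least double the 0.6 kcal/mol of a difference; whether the continuum model is right in itself, these counts do not say. Held against that rule, this pair's difference changes by 0.2 kcal/mol, within the rule's 1.1 kcal/mol; and the thiazol-2-yl member keeps the lower reaction energy from the gas phase to the conductor-like model of acetonitrile.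

How often such an estimate holds was counted on some computed cases of the class; for further cases it may hold less often.

Oxidised sulfur needs a larger basis than def2-SVP. With the geometries unchanged, a better level, ωB97M-V/def2-TZVP, gives gas-phase reaction energies of -34.2 kcal/mol for the thiazol-2-yl member and -32.5 kcal/mol for the formyl member.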